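What could the forecaster see, and what was hidden from it? It could see the drawn reaction, `[H]/[N:5]=[C:8](/CO)[C:6](C)(O)[NH:1]C>>C[NH:1][C:8]1(CO)[NH:5][C:6]1(C)O`, the bonds that change, and the method to be used. It saw no length, no bond order and no energy.

The drawing itself says this much. In `[H]/[N:5]=[C:8](/CO)[C:6](C)(O)[NH:1]C` the methylamino nitrogen N1 sits on C6, the carbon that also bears a methyl and a hydroxyl group, and C8 is the imine carbon with the hydroxymethyl group. In `C[NH:1][C:8]1(CO)[NH:5][C:6]1(C)O` a three-membered ring has closed through C8, N5 and C6. N1-C8 forms, C6-N5 forms, and C6-N1 breaks.

From this the forecaster reasoned toward a price. It reasoned that three costs would fall due at once. The imine double bond should be given up as N5 bends toward C6. The forecaster thought that the bond from C6 to N1 would be broken with only partial replacement at C8. It expected the small ring to place the product well above the reactant. The forecaster concluded that the barrier should be high. It inferred that a product lying so high should give a late saddle point, and that both new bonds should already be fairly short there. The forecaster pictured the ring-closing nitrogen as the closer one, and it expected the migrating nitrogen to stand a little further out.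

What has to be known to test this? The geometry of the saddle point comes up to begin with, where the reacting atoms form a ring of four atoms. How close has the migrating nitrogen come to its new carbon? The optimised structure has N1-C8 measuring 1.53 Å at the transition state. The forecast of 1.90 Å for N1-C8 came out 0.37 Å too long. And the ring closure? In the same structure one finds C6-N5 measuring 2.47 Å. On that distance, the forecast of 1.80 Å for C6-N5 came out 0.67 Å too short. The departing bond completes the geometry, with C6-N1 measuring 2.10 Å.

Lengths alone do not say how far a bond has changed, and a convention is needed: charges are IAO charges and bond orders are Wiberg bond orders in the IAO basis, at B3LYP-D3(BJ)/def2-SVP. By that count, N1-C8 stands at 78% of its change in bond order at the transition state, while C6-N5 stands at 13% of its change in bond order. For the breaking bond, C6-N1 stands at 68% of its change in bond order. What of the sequence? Along the path N1-C8 changes before C6-N5, and along the path C6-N5 lags behind C6-N1. Where does the saddle point then stand between the two ends? On average the three forming and breaking bonds stand at 53% of their change in bond order at the transition state. The blind forecast that the transition state would be late does not hold: the transition state is central.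

The height remains. Before any energy is quoted its terms must be fixed: the level is ωB97M-V/def2-TZVP//B3LYP-D3(BJ)/def2-SVP in the gas phase and the energies are given in electronic energy, unless something else is named; a barrier is counted from the minimum at the reactant end of the path. How do the two ends compare? The calculation finds a 12.4 kcal/mol reaction energy in electronic energy between the minima at the two ends of the path at ωB97M-V/def2-TZVP//B3LYP-D3(BJ)/def2-SVP in the gas phase. The climb to the saddle point comes out as a 67.8 kcal/mol barrier in electronic energy above the minimum at the reactant end of the path at ωB97M-V/def2-TZVP//B3LYP-D3(BJ)/def2-SVP in the gas phase. As to this height, the blind forecast of 58.0 kcal/mol for the barrier in electronic energy above the minimum at the reactant end of the path at ωB97M-V/def2-TZVP//B3LYP-D3(BJ)/def2-SVP in the gas phase came out 9.8 kcal/mol too low.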